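`CC(=O)OC[C:2]1=[CH:9]CCC[C@H:8]1[N:1]=[N+:4]=[N-:7]`

The bond to make is N7-C9 and the bond to break is N1-C8, in this reaction: `CC(=O)OC[C:2]1=[CH:9]CCC[C@H:8]1[N:1]=[N+:4]=[N-:7]>>CC(=O)OC[C:2]1=[CH:8]CCC[C@@H:9]1[N:7]=[N+:4]=[N-:1]`. The step drawn here, read from left to right, is a [3,3]-sigmatropic shift of an allylic azide (Winstein rearrangement). The two sides of this step are mirror images of one molecule, which a drawing without stereo marks does not show: the step is degenerate. The reactant is a six-membered carbon ring with one double bond, C2 to C9. C2 carries a methylene group, and that methylene is tied through oxygen to an acetyl group, which makes an acetate ester. C9 bears one hydrogen. C8 is the ring neighbour of C2 on the other side; it is a stereocentre and bears one hydrogen and the azide group. The azide is a chain of three nitrogens: N1 sits on C8, N4 in the middle carries the positive charge as drawn, and N7 at the free end carries the negative charge. In the product, the new bond N7-C9 puts the azide on C9, beside the hydrogen of that carbon. C8-C2 rises to a double bond and C2-C9 drops to a single bond. N1 is now the free end of the azide and carries the negative charge. Barriers from the reactant at its lowest located minimum, in electronic energy, in the gas phase, on geometries optimised at B3LYP-D3(BJ)/def2-SVP. This step's barrier reads 24.0 kcal/mol at B3LYP-D3(BJ)/def2-SVP and 26.6 kcal/mol at ωB97M-V/def2-TZVP, a move by +2.6 kcal/mol. Computed alike, 141 steps of its class show a median move of +2.3 kcal/mol; eight of ten moves range from +1.5 kcal/mol to +3.1 kcal/mol: this step lies inside that span. What to allow for on a next step of this class computed alike: 0.8 kcal/mol around the barrier at B3LYP-D3(BJ)/def2-SVP with the class's median added, as in eight of ten or more of these steps. By themselves this step's two barriers differ by 2.6 kcal/mol; counting the median in, the sum is 26.3 kcal/mol, the distance 0.3 kcal/mol: within the allowance. This step does not belong to the 141 steps counted.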